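Which bonds change in the step `N#CC[N:1]=[N+:9]=[N-:5].CC[C:8]#[CH:4]>>CC[c:8]1[n:1](CC#N)[n:9][n:5][cH:4]1`, and how high is its barrier?

The azide `N#CC[N:1]=[N+:9]=[N-:5]` carries a cyanomethyl group on N1: a methylene carbon is bonded to N1, and the cyano group is attached to that methylene carbon. The azide chain runs N1, N9, N5, with N9 formally positive and N5 formally negative. In the alkyne `[CH:4]#[C:8]CC`, C8 bears an ethyl group and C4, the terminal carbon, bears a hydrogen. The product is `CCc1cnnn1CC#N`. As drawn, from left to right, this step is a 1,3-dipolar cycloaddition of an azide to an alkyne.

Two bonds form, and each joins an end of the azide chain to an alkyne carbon. N1-C8 forms between the nitrogen that bears the cyanomethyl group and the alkyne carbon that bears the ethyl group. N5-C4 forms between the unsubstituted terminal nitrogen and the alkyne carbon that bears the hydrogen. Three other bonds stay in place with a changed order: N1-N9 and N9-N5 are each drawn double in the azide, C8-C4 is drawn triple in the alkyne, and in the product all three are drawn as ring bonds. The cyano group, the methylene carbon and the ethyl group take part in none of these changes.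

New in the product is a five-membered ring, a triazole, closed by N1-C8 and N5-C4. The cyanomethyl and ethyl groups now stand on neighbouring ring atoms, N1 and C8, while C4 bears its hydrogen, N9 and N5 bear no substituent, and the formal charges of the azide are gone. In the transition state the reacting atoms form a ring of five atoms: N1, N9, N5, C4 and C8.

Electronic energies in the gas phase, barriers from the separated molecules; both levels on geometries from B3LYP-D3(BJ)/def2-SVP. From M06-2X/def2-TZVP to ωB97M-V/def2-TZVP this step's barrier goes from 21.5 kcal/mol to 18.8 kcal/mol: by -2.7 kcal/mol. Eight of ten of the 131 steps of its class computed alike show a move between -3.2 kcal/mol and -2.3 kcal/mol, with a median of -2.7 kcal/mol: this step lies inside that span. Add the class's median to a barrier at M06-2X/def2-TZVP: in eight of ten or more of these steps the sum lay within 0.5 kcal/mol of the barrier at ωB97M-V/def2-TZVP; on a next step of the class allow for as much. For this step the sum is 18.8 kcal/mol and the barrier at ωB97M-V/def2-TZVP 18.8 kcal/mol: 0.0 kcal/mol apart, within the allowance; without the median added the miss is 2.7 kcal/mol; this step is itself among the 131 steps counted.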